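Start with what sits on and next to the reacting atoms in `o1[cH:6][cH:9][cH:8][cH:4]1.C=C[CH:1]=[O:5]>>C=C[C@@H:1]1[C@@H:6]2O[C@@H:4]([CH:8]=[CH:9]2)[O:5]1`. Furan, `o1[cH:6][cH:9][cH:8][cH:4]1`, is a five-membered ring of four carbons and one oxygen. C6 and C4 are the two carbons bonded to the ring oxygen, and each carries one hydrogen. C9 and C8 stand between them, C9 joined to C6 and C8 joined to C4, each with one hydrogen as well. Acrolein, `C=C[CH:1]=[O:5]`, is an aldehyde: C1 is the carbonyl carbon, double-bonded to O5, and it carries one hydrogen and a vinyl group. O5 has no other substituent.

The step drawn here, read from left to right, is a hetero-Diels-Alder reaction of a diene with a heterodienophile.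

Furan brings the four carbons C6, C9, C8 and C4, and acrolein brings the two atoms C1 and O5. Two bonds form: C6-C1 forms between a ring carbon and the carbonyl carbon, and C4-O5 forms between the opposite ring carbon and the carbonyl oxygen. C1-O5 drops to a single bond. In the furan ring, C6-C9 drops to a single bond, C8-C4 drops to a single bond, and C9-C8 rises to a double bond. The vinyl group keeps its carbon-carbon double bond, as drawn on both sides.

The product, `C=C[C@@H:1]1[C@@H:6]2O[C@@H:4]([CH:8]=[CH:9]2)[O:5]1`, has a new six-membered ring running through C6, C9, C8, C4, O5 and C1, and the furan oxygen stays as a one-atom bridge between C6 and C4. C1 now bears O5, C6, its hydrogen and the vinyl group, and C4 now carries two oxygens, C8 and its hydrogen.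

Electronic energies in the gas phase, barriers from the separated molecules; both levels on geometries from B3LYP-D3(BJ)/def2-SVP. At B3LYP-D3(BJ)/def2-SVP this step's barrier is 26.5 kcal/mol, at B3LYP-D3(BJ)/def2-TZVP 29.4 kcal/mol: a move by +2.9 kcal/mol. For that change the class's median is +3.9 kcal/mol over 638 steps computed alike; eight of ten lie between +3.0 kcal/mol and +4.9 kcal/mol; this step lies under the lower end of that span. A next step of this class computed alike: its barrier at B3LYP-D3(BJ)/def2-SVP plus the class's median, give or take 1.0 kcal/mol, is what to expect at B3LYP-D3(BJ)/def2-TZVP: it held in eight of ten or more of these steps. For this step too the sum came within the allowance: 30.4 kcal/mol, 1.0 kcal/mol from its barrier at B3LYP-D3(BJ)/def2-TZVP.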